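Question: at what point of its path does the saddle point of the step `N#CC[N:3]=[N+:2]=[N-:7].CS[C:4]#[CH:1]>>CS[c:4]1[n:3](CC#N)[n:2][n:7][cH:1]1` lie, and where does that place it among the steps of its class?

Answer: the ring of atoms in which the bonds change has five members at the saddle point: N3, N2, N7, C1 and C4, in that order around the ring, with C4 joined back to N3. Three of these atoms come from the azide `N#CC[N:3]=[N+:2]=[N-:7]` and two from the alkyne `[CH:1]#[C:4]SC`. In the azide, the chain N3, N2, N7 is drawn with two double bonds, a formal positive charge on N2 and a formal negative charge on N7. In the alkyne, C4 and C1 are joined by a triple bond. The product as drawn is `CSc1cnnn1CC#N`, a triazole: a five-membered ring of three nitrogen atoms and two carbon atoms.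

The step drawn here, read from left to right, is a 1,3-dipolar cycloaddition of an azide to an alkyne.

Two bonds form between the partners. N3-C4 joins the substituted end of the azide to the substituted carbon of the alkyne. N7-C1 joins the unsubstituted end of the azide to the alkyne carbon that carries hydrogen. No bond breaks in this step: N3-N2, N2-N7 and C4-C1 all remain as bonds of the drawn ring.

The groups at the reacting atoms are few. N3 bears a cyanomethyl group, a methylene carbon joined on one side to N3 and on the other to the cyano group. The cyano group therefore stands one atom away from the reacting nitrogen. N2 and N7 carry no substituent. C4 bears a methylthio group, with its sulfur bonded directly to that carbon and the methyl group on the sulfur. C1 bears a single hydrogen, and it still has that hydrogen in the triazole. In the product, the cyanomethyl group and the methylthio group stand on neighbouring ring atoms, N3 and C4. The ring hydrogen stands on C1, between C4 and N7. The cyano group, the methylene carbon and the methyl group on sulfur all lie outside the ring, and none of their bonds is among those that change.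

Counted from the complex of the two partners, the energies are electronic, at B3LYP-D3(BJ)/def2-SVP in the gas phase; how far a bond has come is measured by the share made of its change in Wiberg bond order from end to end of the path. The barrier comes to 19.2 kcal/mol, the reaction energy to -66.4 kcal/mol. The saddle point in numbers: N3-C4 2.24 Å (bond order 0.25) and N7-C1 2.13 Å (bond order 0.32). The 145 steps of its class, computed alike, have a median of 22% for how far the two forming bonds have come at the saddle point, and eight of ten lie between 21% and 24%; here it is 22% on the mean: this step lies at that median. Halved at the median of their reaction energies, -66.6 kcal/mol, these steps show a median of 21% at the saddle points of the more downhill half and of 22% in the other half: within a point of each other: in this class the two halves do not part; this step is of the less downhill half. Its class beside two others computed alike, in the order of their median reaction energies; each gives that median and the median of how far the bonds have come at the saddle points: this step's own class, 145 steps: -66.6 kcal/mol, 22%; 90 steps of the kind a [3,3]-sigmatropic rearrangement of an allylic imidate to an amide (the Overman type): -19.1 kcal/mol, 45%; 49 steps of the kind a loss of carbon monoxide from a pyrrole-2,3-dione to an imidoylketene: +39.7 kcal/mol, 75%. On a next step of this step's class allow for 2 points to either side of the class's median: eight of ten or more of its steps lie within that. At the more reliable ωB97M-V/def2-TZVP the median reaction energy for the loss of carbon monoxide from a pyrrole-2,3-dione to an imidoylketene would be about +31 kcal/mol in place of +39.7 kcal/mol.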